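`COC(=O)[N-:2]/[N+:3](C)=[N:6]/C.CO[C:9]#[CH:5]`

I start with the ring. It holds five atoms: N2, N3, N6, C5 and C9. Three are nitrogens from one partner and two are carbons from the other. I write the step down as drawn: `COC(=O)[N-:2]/[N+:3](C)=[N:6]/C.CO[C:9]#[CH:5]>>COC(=O)[N:2]1[N:3](C)[N:6](C)[CH:5]=[C:9]1OC`

As drawn, from left to right, this step is a 1,3-dipolar cycloaddition of an azimine to an alkyne.

I read the left side atom by atom. N2 carries the ester group and the negative formal charge. N3 carries a methyl group and the positive formal charge. N6 carries the other methyl group and is double-bonded to N3. In the alkyne, C9 carries the methoxy group, C5 carries the hydrogen, and a triple bond joins the two.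

Now the right side. The ring runs from N2 through N3, N6, C5 and C9 and back to N2. N6-C5 is a new bond. N2-C9 is the other new bond, and it closes the ring. N6-N3 drops to a single bond. C5-C9 is drawn as a double bond there. The formal charges on N2 and N3 are gone. C9 keeps its methoxy group and now sits next to N2, which keeps its ester group. That is all the drawing tells me, so I commit to it and move on to the path.

Before any energy, I fix the terms. Energies are given in electronic energy at B3LYP-D3(BJ)/def2-SVP in the gas phase, unless something else is named, and a barrier is counted from the complex of the two partners. The charges are IAO charges and the bond orders are of Wiberg's kind, in the IAO basis.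

I look at N6-C5 and N2-C9 now. At 1% of the stretch of the path in which the bonds change the electronic energy at B3LYP-D3(BJ)/def2-SVP in the gas phase is 7.8 kcal/mol above the complex of the two partners, with N6-C5 at 2.56 Å (bond order 0.06), N2-C9 at 2.70 Å (0.04).

Where does the transition state lie? The transition state comes at 36% of the stretch of the path in which the bonds change.

How high is it? The calculation gives a barrier of 14.6 kcal/mol in electronic energy above the complex of the two partners at B3LYP-D3(BJ)/def2-SVP in the gas phase. The same saddle point carries a barrier of 20.1 kcal/mol in electronic energy above the complex of the two partners at ωB97M-V/def2-TZVP//B3LYP-D3(BJ)/def2-SVP in the gas phase.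

How far have the bond changes come at that point? Judged by how far the bond changes have come at the transition state, 28% on average (under 40% early, over 60% late), the transition state is early; the per cent of the stretch says where it lies on the way, which is another measure.

Do N6-C5 and N2-C9 change together or one after the other? Along the path N2-C9 lags behind N6-C5.

At what point does each of the two reach the middle of its change? N6-C5 reaches half of its change at 45% of the stretch of the path in which the bonds change, and N2-C9 reaches half of its change at 64% of that stretch.

The path has a single stage.

I return to N6-C5 and N2-C9 once again. At 98% of the stretch of the path in which the bonds change the electronic energy at B3LYP-D3(BJ)/def2-SVP in the gas phase is 35.6 kcal/mol below the complex of the two partners, with N6-C5 at 1.41 Å (bond order 1.08), N2-C9 at 1.64 Å (0.84).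

At 98% of that stretch the path is not yet at its end: the energy there lies 17.7 kcal/mol above the minimum at the product end of the path.

For the whole step I have a reaction energy of -53.3 kcal/mol in electronic energy between the minima at the two ends of the path at B3LYP-D3(BJ)/def2-SVP in the gas phase.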